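I start from the drawing: `C1C[N+:4]([O-:6])=[CH:1]C1.C[C:2](C)=[CH:3]C(F)F>>C[C:2]1(C)[O:6][N:4]2CCC[C@H:1]2[C@H:3]1C(F)F`. C1-C3 has to form. O6-C2 has to form. That makes two new bonds, and no drawn bond breaks outright. C1-N4 drops to a single bond. C3-C2 drops to a single bond. Now I place the groups. C1 stands in the five-membered ring with N4. O6 is bonded to N4, and the two carry the formal charges, negative on O6 and positive on N4. C2 bears two methyl groups. C3 bears the difluoromethyl group. So O6 ends up on the carbon with the two methyl groups, and C1 on the carbon with the difluoromethyl group. A new ring of five atoms closes through O6, N4, C1, C3 and C2, and the product carries no formal charges. The step drawn here, read from left to right, is a 1,3-dipolar cycloaddition of a nitrone to an alkene. The transition state I am dealing with is endo, with the difluoromethyl group as the reference.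

How high is this saddle point? And how far does that number move when I change the kind of energy? I need a base to stand on. For the numbers that come, what follows is electronic energy at ωB97M-V/def2-TZVP on geometries from B3LYP-D3(BJ)/def2-SVP in the gas phase, with each barrier counted from the separated molecules, wherever nothing else is named. The calculation puts the saddle point at a 10.7 kcal/mol barrier above the separated molecules, in electronic energy at ωB97M-V/def2-TZVP//B3LYP-D3(BJ)/def2-SVP in the gas phase.

Now I go through the kinds of energy, one at a time. Zero-point energy comes next, and I write down a 12.2 kcal/mol barrier above the separated molecules, in electronic energy with zero-point energy at ωB97M-V/def2-TZVP//B3LYP-D3(BJ)/def2-SVP in the gas phase. I turn to enthalpy, where I have an 11.5 kcal/mol barrier above the separated molecules, in enthalpy at ωB97M-V/def2-TZVP//B3LYP-D3(BJ)/def2-SVP in the gas phase. Free energy is the next stop, and it stands at a 26.5 kcal/mol barrier above the separated molecules, in free energy (harmonic, 1 atm) at ωB97M-V/def2-TZVP//B3LYP-D3(BJ)/def2-SVP in the gas phase.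

The treatment after Grimme places the entropy of each vibration between that of a harmonic oscillator and that of a free rotor, closer to the rotor the softer the vibration, and it keeps zero-point energy and enthalpy harmonic. With that treatment I get a 26.6 kcal/mol barrier above the separated molecules, in free energy (low modes after Grimme, 1 atm) at ωB97M-V/def2-TZVP//B3LYP-D3(BJ)/def2-SVP in the gas phase.

I change the standard state now. The harmonic treatment gives a 24.6 kcal/mol barrier above the separated molecules, in free energy (harmonic, 1 M) at ωB97M-V/def2-TZVP//B3LYP-D3(BJ)/def2-SVP in the gas phase. The treatment after Grimme gives a 24.7 kcal/mol barrier above the separated molecules, in free energy (low modes after Grimme, 1 M) at ωB97M-V/def2-TZVP//B3LYP-D3(BJ)/def2-SVP in the gas phase.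

I finish on where the step leads. The path ends with a -12.8 kcal/mol reaction energy between the minima at the two ends of the path, in electronic energy at B3LYP-D3(BJ)/def2-SVP in the gas phase. I also have a -20.0 kcal/mol reaction energy between the minima at the two ends of the path, in electronic energy at ωB97M-V/def2-TZVP//B3LYP-D3(BJ)/def2-SVP in the gas phase.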